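Let us start with what stands on the board. The reactant is `Cc1c[cH:5][n:7](C)n1`, a five-membered ring with two neighbouring nitrogen atoms. N7 carries a methyl group, and its ring neighbours are the other nitrogen and C5. C5 carries H5 and no other substituent. A second methyl group sits on the ring carbon next to the other nitrogen, across the ring from the atoms we care about. With labels the reaction is `Cc1c[cH:5][n:7](C)n1>>CC1=N[NH+:7](C)[C-:5]=C1`.

What has to happen is quickly told. C5-H5 breaks and N7-H5 forms, and as C5 and N7 are already bonded to each other, the three reacting atoms make a ring of three at the transition state. In the product, `CC1=N[NH+:7](C)[C-:5]=C1`, N7 carries the former H5 beside its methyl group and has a positive formal charge, and C5 has a negative formal charge.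

Before we look at any number, we write down what a forecaster made of the drawings alone. The forecaster reasoned that only one hydrogen moves, so the path should run over a single saddle point without an intermediate. It reasoned that a hydrogen bridging two atoms that are already bonded would be costly, and that the charged product should lie high above the reactant. The two methyl groups were expected to help little with that cost. From the high-lying product the forecaster inferred that the saddle point should look like the product and come late. It thought that the hydrogen would have to let go of carbon before it could reach nitrogen.

Now we walk along the path, and we need our conventions for that: the level is B3LYP-D3(BJ)/def2-SVP in the gas phase and the energies are given in electronic energy, unless something else is named; a barrier is counted from the minimum at the reactant end of the path. For the bonds, the bond orders are of Wiberg's kind, in the IAO basis.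

We begin near the start of the stretch and ask where H5 stands between its two partners: at 19% of the stretch of the path in which the bonds change the energy at B3LYP-D3(BJ)/def2-SVP is 68.5 kcal/mol, with N7-H5 at 1.52 Å (bond order 0.11), C5-H5 at 1.19 Å (0.80).

Where does the top of the path come? At this level the transition state comes at 56% of the stretch of the path in which the bonds change. On the position: the blind forecast that the transition state would be late does not hold: this is a central transition state.

How high is that top? The calculation gives a barrier of 88.8 kcal/mol in electronic energy above the minimum at the reactant end of the path at B3LYP-D3(BJ)/def2-SVP in the gas phase, and beside it a barrier of 85.1 kcal/mol in electronic energy above the minimum at the reactant end of the path at ωB97M-V/def2-TZVP//B3LYP-D3(BJ)/def2-SVP in the gas phase. On the height: the blind forecast of 62.0 kcal/mol for the barrier in electronic energy above the minimum at the reactant end of the path at B3LYP-D3(BJ)/def2-SVP in the gas phase came out 26.8 kcal/mol too low.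

Next we ask how the two bonds to H5 share the work at the saddle point, where at the transition state, C5-H5 and N7-H5 are about equally far along. On the sequence: the blind forecast that C5-H5 would change before N7-H5 along the path stays open: the calculation does not settle it.

Then we go to the product end of the stretch and look again at H5, now for its distance from C5 and for the energy that remains: at 99% of the stretch of the path in which the bonds change the energy at B3LYP-D3(BJ)/def2-SVP is 79.0 kcal/mol, with N7-H5 at 1.04 Å (bond order 0.81), C5-H5 at 1.81 Å (0.05).

What is left is the shape of the whole path, whether anything interrupts it between the two ends, and at this level the blind forecast that the path would run in one stage holds: the path runs in one stage.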